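`C[S@@:7](=[O:3])[CH2:8][CH2:4]c1ccccc1F`

An ortho-fluorophenyl ring sits on C4 and a methyl group on S7, and the methylene carbon C8 links C4 to S7, which also bears the sulfinyl oxygen O3. The step as drawn is `C[S@@:7](=[O:3])[CH2:8][CH2:4]c1ccccc1F>>C[S:7][OH:3].Fc1ccccc1[CH:4]=[CH2:8]`. The step drawn here, read from left to right, is a sulfoxide syn elimination. On the left stands one molecule, `C[S@@:7](=[O:3])[CH2:8][CH2:4]c1ccccc1F`, a methyl sulfoxide whose sulfur, S7, is drawn as a stereocentre and whose two-carbon chain, C8 and C4, ends in the aryl ring. On the right stand two molecules. One is methanesulfenic acid, `C[S:7][OH:3]`, in which O3 carries the former H4. The other is ortho-fluorostyrene, `[CH2:8]=[CH:4]c1ccccc1F`, in which C4 and C8 make up the vinyl group on the ring. One bond forms and two break. The H4-O3 bond is new on the product side, while H4-C4 and C8-S7 are gone. C4-C8 rises to a double bond. The sulfur-oxygen link is drawn double on the left and single on the right, and the sulfur of the product, with two bonds, is no stereocentre. The level is B3LYP-D3(BJ)/def2-SVP in the gas phase, for geometries and harmonic frequencies too; throughout this class one molecule becomes two; a reaction energy here is the product side's energy less the reactant side's, taken between the separate, relaxed molecules of the two sides. This step has an electronic reaction energy of 12.0 kcal/mol; with zero-point energy it stands at 9.2 kcal/mol: a correction of -2.8 kcal/mol. Splitting one molecule into two turns some vibrations into free motion; each vibration holds zero-point energy even at absolute zero, and the product side carries less of that energy. Whatever the class, over 8,144 computed steps in which one molecule becomes two, the largest with 24 non-hydrogen atoms, around a median of -3.8 kcal/mol, four in five of the corrections lie from -5.0 kcal/mol to -2.4 kcal/mol; a step of an unknown class can go by this: take 3.8 kcal/mol off its electronic reaction energy, give or take 1.4 kcal/mol. The 93 steps counted for this class have their median correction at -2.9 kcal/mol, and four in five of the corrections lie between -3.2 kcal/mol and -2.5 kcal/mol; this step lies inside that range. To estimate the reaction energy with zero-point energy of a further step of this class, take 2.9 kcal/mol off its electronic reaction energy and allow 0.4 kcal/mol, that range's farthest reach from its median; the margins told here describe the correction's spread, not the reaction energy's accuracy. Worked on this step, the rule by the count of molecules gives 8.2 kcal/mol; computed: 9.2 kcal/mol; 1.0 kcal/mol apart, inside the count's margin of 1.4 kcal/mol. With the class's median instead, 12.0 kcal/mol less 2.9 kcal/mol makes 9.1 kcal/mol, 0.1 kcal/mol away from the computed 9.2 kcal/mol, inside the class's margin of 0.4 kcal/mol; on this step the class's rule is the closer of the two. The def2-SVP basis is too small for the bonds of oxidised sulfur. On the same geometries the more reliable ωB97M-V/def2-TZVP gives this step an electronic reaction energy of +19.1 kcal/mol.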